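`C[N:1]=[N+:3]=[N-:5].COC(=O)C[C:6]#[C:4]C`

Five reacting atoms form the ring at the saddle point of this step: N1, N3 and N5 of the azide `CN=[N+]=[N-]`, and C4 and C6 of the alkyne `CC#CCC(=O)OC`. The reaction as drawn is `C[N:1]=[N+:3]=[N-:5].COC(=O)C[C:6]#[C:4]C>>COC(=O)C[c:6]1[n:5][n:3][n:1](C)[c:4]1C`. As drawn, from left to right, this step is a 1,3-dipolar cycloaddition of an azide to an alkyne. Two bonds form: N1-C4 is a new bond between the nitrogen that carries the methyl group and the alkyne carbon that carries a methyl group, and N5-C6 is a new bond between the terminal nitrogen and the alkyne carbon that carries the methylene group of the ester side chain. The product `COC(=O)C[c:6]1[n:5][n:3][n:1](C)[c:4]1C` contains a five-membered ring of three nitrogen atoms and two carbon atoms. N1, N3 and N5 remain linked as a chain within this ring, and C4-C6, a triple bond in the alkyne, is a ring bond in the product.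

The saddle point and the minima on both sides were optimised at B3LYP-D3(BJ)/def2-SVP; each other level named below is a single-point energy on those structures. How high is the barrier at the level of the optimisation? What does a change to B3LYP-D3(BJ)/6-31G(d) do to it? What does a change to M06-2X/def2-TZVP or to ωB97X-D/6-311+G(d,p) do? And what is the reaction energy at each of these levels? The level is B3LYP-D3(BJ)/def2-SVP in the gas phase, the energies are given in electronic energy and a barrier is counted from the separated molecules, unless something else is named.

The first change keeps the functional and replaces the basis set. In electronic energy in the gas phase, the change from B3LYP-D3(BJ)/def2-SVP to B3LYP-D3(BJ)/6-31G(d)//B3LYP-D3(BJ)/def2-SVP moves the barrier, counted from the separated molecules, by 0.7 kcal/mol: the two values count as about the same. The second change replaces both the functional and the basis set. In electronic energy in the gas phase, the change from B3LYP-D3(BJ)/def2-SVP to M06-2X/def2-TZVP//B3LYP-D3(BJ)/def2-SVP raises the barrier, counted from the separated molecules, by 8.8 kcal/mol. The third change also replaces both. In electronic energy in the gas phase, the change from B3LYP-D3(BJ)/def2-SVP to ωB97X-D/6-311+G(d,p)//B3LYP-D3(BJ)/def2-SVP raises the barrier, counted from the separated molecules, by 5.7 kcal/mol.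

Now the barriers themselves, in the same sequence, beginning at the level of the optimisation. The step has a barrier that comes to 13.6 kcal/mol above the separated molecules, in electronic energy at B3LYP-D3(BJ)/def2-SVP in the gas phase. With the other basis set, the calculation arrives at a barrier that comes to 12.9 kcal/mol above the separated molecules, in electronic energy at B3LYP-D3(BJ)/6-31G(d)//B3LYP-D3(BJ)/def2-SVP in the gas phase. The second functional and its basis set give a barrier that comes to 22.4 kcal/mol above the separated molecules, in electronic energy at M06-2X/def2-TZVP//B3LYP-D3(BJ)/def2-SVP in the gas phase. The third functional and its basis set give a barrier that comes to 19.3 kcal/mol above the separated molecules, in electronic energy at ωB97X-D/6-311+G(d,p)//B3LYP-D3(BJ)/def2-SVP in the gas phase.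

The two ends of the step remain: the azide and the alkyne as separate molecules on one side, the product on the other. The step has a reaction energy of -76.7 kcal/mol between the separate, relaxed molecules of the two sides, in electronic energy at B3LYP-D3(BJ)/def2-SVP in the gas phase. With the other basis set, it has a reaction energy of -77.7 kcal/mol between the separate, relaxed molecules of the two sides, in electronic energy at B3LYP-D3(BJ)/6-31G(d)//B3LYP-D3(BJ)/def2-SVP in the gas phase. The second functional and its basis set give a reaction energy of -73.3 kcal/mol between the separate, relaxed molecules of the two sides, in electronic energy at M06-2X/def2-TZVP//B3LYP-D3(BJ)/def2-SVP in the gas phase. The third functional and its basis set give a reaction energy of -78.3 kcal/mol between the separate, relaxed molecules of the two sides, in electronic energy at ωB97X-D/6-311+G(d,p)//B3LYP-D3(BJ)/def2-SVP in the gas phase.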